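`CO[Si:4]OC.Clc1cccc([SiH3:2])c1`

Student: How does the silicon atom with the two methoxy groups get hold of both the silicon and the hydrogen of the hydrosilane?

Tutor: Let us begin with what has to change. Two bonds have to be made, Si4-Si2 and Si4-H2, and one has to be broken, Si2-H2, in the reaction as drawn, `CO[Si:4]OC.Clc1cccc([SiH3:2])c1>>CO[SiH:4](OC)[SiH2:2]c1cccc(Cl)c1`.

As drawn, from left to right, this step is an insertion of a silylene into the Si-H bond of a hydrosilane.

Now take the molecules one at a time. In `CO[Si:4]OC`, Si4 carries two methoxy groups through their oxygen atoms and nothing else, so it holds two bonds and has no hydrogen of its own. In `[SiH3:2]c1cccc(Cl)c1`, Si2 carries a benzene ring with a chlorine in the meta position, two hydrogens and H2, so it holds four bonds. In the drawn product, `CO[SiH:4](OC)[SiH2:2]c1cccc(Cl)c1`, Si4 holds four bonds: two to the methoxy oxygens, then Si4-Si2 and Si4-H2. Si2 also holds four bonds there, to the ring, to its two hydrogens and to Si4. So H2 changes its silicon atom, and the two silicon atoms end up joined. The chlorine, the ring and the methoxy groups stay as they are, since none of their bonds stands among the three that change.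

Two things are open, and we will take each one when the path reaches it: where the transition state lies, and how high it stands. For the numbers to come, energies are given in electronic energy at B3LYP-D3(BJ)/def2-SVP in the gas phase and a barrier is counted from the complex of the two partners, unless something else is named. For the bonds, the bond orders are of Wiberg's kind, in the IAO basis.

Watch Si4, Si2 and H2 along the path. 25% into the stretch of the path in which the bonds change, the electronic energy at B3LYP-D3(BJ)/def2-SVP in the gas phase stands at 13.0 kcal/mol above the complex of the two partners; Si4-Si2 is 2.93 Å long (bond order 0.14), Si4-H2 is 2.35 Å long (0.08), Si2-H2 is 1.49 Å long (0.88).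

Where does the transition state lie? The transition state is reached at 71% of the stretch of the path in which the bonds change.

How high does it stand? The calculation gives a 33.8 kcal/mol barrier in electronic energy above the complex of the two partners at B3LYP-D3(BJ)/def2-SVP in the gas phase, and beside it stands a 30.2 kcal/mol barrier in electronic energy above the complex of the two partners at ωB97M-V/def2-TZVP//B3LYP-D3(BJ)/def2-SVP in the gas phase.

Is this transition state early or late? Early or late is judged here by the bond orders: on average the three forming and breaking bonds have come 62% of their way at the transition state (early under 40%, late over 60%), which makes it late; the place on the way, in per cent of the stretch, is a second measure.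

Past the transition state, look again at Si2-H2 and Si4-H2. 98% into the stretch of the path in which the bonds change, the electronic energy at B3LYP-D3(BJ)/def2-SVP in the gas phase stands at 18.7 kcal/mol above the complex of the two partners; Si4-Si2 is 2.31 Å long (bond order 0.93), Si4-H2 is 1.56 Å long (0.75), Si2-H2 is 2.22 Å long (0.07).

From the point at 98% of that stretch the energy has 34.9 kcal/mol yet to fall to the minimum at the product end of the path. The calculation finds a reaction energy of -16.2 kcal/mol in electronic energy between the minima at the two ends of the path at B3LYP-D3(BJ)/def2-SVP in the gas phase.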